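Groups at the reacting atoms, read straight off the drawing: `CCC(=O)[N-:9][N+:3](C)=[CH2:5].CS[C:8]#[CH:7]>>CCC(=O)[N:9]1[N:3](C)[CH2:5][CH:7]=[C:8]1SC`. As drawn, from left to right, this step is a 1,3-dipolar cycloaddition of an azomethine imine to an alkyne. In `[CH2:5]=[N+:3](C)[N-:9]C(=O)CC`, N9 carries the negative formal charge and a propanoyl group, attached through its carbonyl carbon. Its neighbour N3 carries the positive formal charge and a methyl group, and it has a double bond to C5, a methylene end. In `[CH:7]#[C:8]SC`, C8 carries a methylthio group and C7 carries a hydrogen, with a triple bond between the two carbons. Two bonds form: C5-C7 joins the methylene end to the hydrogen-bearing alkyne carbon, and N9-C8 joins the acylated nitrogen to the sulfur-bearing alkyne carbon. C5-N3 drops to a single bond. C7-C8 drops to a double bond. New in the product is a five-membered ring containing both nitrogens and three carbons; C8 now bears N9 next to its methylthio group, C5 bears C7, and neither nitrogen carries a formal charge. Counted from the separated molecules: electronic energies, gas phase, geometries from B3LYP-D3(BJ)/def2-SVP throughout. The barrier of this step: 11.7 kcal/mol at M06-2X/def2-TZVP; 11.2 kcal/mol at ωB97M-V/def2-TZVP; the move, -0.5 kcal/mol. The moves of 392 steps computed alike in its class have the median -1.1 kcal/mol; eight of ten moves range from -1.6 kcal/mol to -0.5 kcal/mol: this step lies at the upper edge of that span. Take what M06-2X/def2-TZVP gives for the barrier of a next step computed alike, add the class's median, and the result estimates the ωB97M-V/def2-TZVP barrier within an allowance of 0.6 kcal/mol: no fewer than eight of ten counted steps lay within the allowance. This step's own barriers, 11.7 kcal/mol at M06-2X/def2-TZVP and 11.2 kcal/mol at ωB97M-V/def2-TZVP, differ by 0.5 kcal/mol; after the median is added the sum, 10.6 kcal/mol, stands 0.6 kcal/mol away, within the allowance; here the barrier at M06-2X/def2-TZVP taken as it is lies nearer than the sum. This step belongs to the 392 steps counted.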